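Question: which bonds change in the step `C/[CH:8]=[N:1]\[C:9](O)(O)[NH:4]C>>C[CH:8]([N:1]=[C:9](O)O)[NH:4]C`, and what does the barrier of this step come to in two kinds of calculation, set among the other steps of its class?

The bonds that change in this step: a carbon-nitrogen bond forms, a carbon-nitrogen bond breaks, a carbon-nitrogen single bond becomes a double bond and a carbon-nitrogen double bond becomes a single bond; the members of its class, steps that start from one molecule, drawn from a public data set and recomputed here, share this pattern. The class takes in which changing bonds share an atom and leaves out all else in a structure; in size the members go up to 10 non-hydrogen atoms.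

C8 carries a methyl group and one hydrogen, and a double bond joins it to N1. N1 bears no hydrogen, and its single bond runs to C9. C9 also bears no hydrogen: its four single bonds go to N1, N4 and the oxygens of two hydroxyl groups. N4 bears a methyl group and one hydrogen. The reactant `C/[CH:8]=[N:1]\[C:9](O)(O)[NH:4]C` is an open-chain imine, with the methylamino group and both hydroxyl groups on the carbon next to the imine nitrogen. C8 and N4 are linked through N1 and C9 alone. The methylamino nitrogen N4 leaves C9 for C8: C9-N4 breaks and N4-C8 forms. C8-N1 drops to a single bond, and C9-N1 rises to a double bond. At the saddle point C8, N1, C9 and N4 form a ring of four atoms. The product `C[NH:4][CH:8](C)[N:1]=[C:9](O)O` has C8 as a carbon bearing two nitrogens, N1 and N4, beside its methyl group and hydrogen, and C9 as a carbon bearing two hydroxyl groups and doubly bonded to N1.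

On geometries from B3LYP-D3(BJ)/def2-SVP throughout: electronic energies in the gas phase, with barriers from the minimum at the reactant end of the path. Between B3LYP-D3(BJ)/def2-SVP and ωB97M-V/def2-TZVP this step's barrier moves by +0.1 kcal/mol: from 46.5 kcal/mol to 46.6 kcal/mol. That move has a median of -1.3 kcal/mol in its class (116 steps computed alike) and runs from -3.4 kcal/mol to +0.4 kcal/mol in eight of ten: this step lies inside that span. A median move of -1.3 kcal/mol is less than the scatter around it: the allowance counts for more than the median; what carries over to a next step computed alike is the barrier at B3LYP-D3(BJ)/def2-SVP plus the class's median, with an allowance of 2.1 kcal/mol, as an estimate of the barrier at ωB97M-V/def2-TZVP: the sum lay that near in eight of ten or more of the steps counted. 0.1 kcal/mol is this step's miss with nothing added, 1.4 kcal/mol its miss with the median added (46.5 kcal/mol gives 45.2 kcal/mol, against 46.6 kcal/mol at ωB97M-V/def2-TZVP); the second is within the allowance; for this one step adding the median widens the miss. The 116 steps counted include this step.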